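`C[CH:6]=[C:9]=O.COC(=O)OC[CH:2]=[O:1]`

Let us put the bonds on the board. C6-C2 forms and C9-O1 forms. C6-C9 drops to a single bond, and C2-O1 drops to a single bond.

On the left we have `C[CH:6]=[C:9]=O`, where C6 carries the methyl group and C9 carries the terminal oxygen, and `COC(=O)OC[CH:2]=[O:1]`, where C2 and O1 make up the carbonyl end of a chain that bears the methyl carbonate group. On the right we have `COC(=O)OC[C@@H:2]1[C@H:6](C)[C:9](=O)[O:1]1`. The product as drawn has a four-membered ring, closed through C2, C6, C9 and O1. As drawn, from left to right, this step is a [2+2] cycloaddition of a ketene with a carbonyl compound to a beta-lactone.

Between these two sides lies a saddle point, and it and the minima on both sides were optimised at B3LYP-D3(BJ)/def2-SVP. Every other level on our board is a single point on those geometries. How high does the saddle point stand at each level? How far apart do the levels lie? What does the reaction energy come to at each of them?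

For the whole board, energies are given in electronic energy at B3LYP-D3(BJ)/def2-SVP in the gas phase, unless something else is named, and a barrier is counted from the separated molecules.

We start the column of barriers with an 18.1 kcal/mol barrier in electronic energy above the separated molecules at B3LYP-D3(BJ)/def2-SVP in the gas phase. The column continues with a 16.3 kcal/mol barrier in electronic energy above the separated molecules at PBE0-D3(BJ)/def2-SVP//B3LYP-D3(BJ)/def2-SVP in the gas phase. Next on the board stands one method name with two basis sets. The first of its entries is a 19.8 kcal/mol barrier in electronic energy above the separated molecules at M06-2X/6-31G(d)//B3LYP-D3(BJ)/def2-SVP in the gas phase. The second entry is a 23.1 kcal/mol barrier in electronic energy above the separated molecules at M06-2X/def2-TZVP//B3LYP-D3(BJ)/def2-SVP in the gas phase. Another method name comes with two basis sets as well. Its first entry is a 23.7 kcal/mol barrier in electronic energy above the separated molecules at ωB97X-D/6-311+G(d,p)//B3LYP-D3(BJ)/def2-SVP in the gas phase. Its second entry is a 24.2 kcal/mol barrier in electronic energy above the separated molecules at ωB97X-D/def2-TZVP//B3LYP-D3(BJ)/def2-SVP in the gas phase.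

Now we leave the saddle point and set the two ends of the step against each other, in the same order. Our second column opens with a -35.1 kcal/mol reaction energy in electronic energy between the separate, relaxed molecules of the two sides at B3LYP-D3(BJ)/def2-SVP in the gas phase. Beneath it we write a -43.0 kcal/mol reaction energy in electronic energy between the separate, relaxed molecules of the two sides at PBE0-D3(BJ)/def2-SVP//B3LYP-D3(BJ)/def2-SVP in the gas phase. The next pair starts with a -39.4 kcal/mol reaction energy in electronic energy between the separate, relaxed molecules of the two sides at M06-2X/6-31G(d)//B3LYP-D3(BJ)/def2-SVP in the gas phase. Its partner entry is a -33.0 kcal/mol reaction energy in electronic energy between the separate, relaxed molecules of the two sides at M06-2X/def2-TZVP//B3LYP-D3(BJ)/def2-SVP in the gas phase. The last pair starts with a -34.8 kcal/mol reaction energy in electronic energy between the separate, relaxed molecules of the two sides at ωB97X-D/6-311+G(d,p)//B3LYP-D3(BJ)/def2-SVP in the gas phase. The column closes with a -34.1 kcal/mol reaction energy in electronic energy between the separate, relaxed molecules of the two sides at ωB97X-D/def2-TZVP//B3LYP-D3(BJ)/def2-SVP in the gas phase.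

Back to the barriers, then, and we take each entry against the level of the geometries, keeping the same order. For the first single point, in electronic energy in the gas phase, the change from B3LYP-D3(BJ)/def2-SVP to PBE0-D3(BJ)/def2-SVP//B3LYP-D3(BJ)/def2-SVP lowers the barrier, counted from the separated molecules, by 1.8 kcal/mol. Turning to the next method name and its first basis set, in electronic energy in the gas phase, the change from B3LYP-D3(BJ)/def2-SVP to M06-2X/6-31G(d)//B3LYP-D3(BJ)/def2-SVP raises the barrier, counted from the separated molecules, by 1.7 kcal/mol. With its second basis set, in electronic energy in the gas phase, the change from B3LYP-D3(BJ)/def2-SVP to M06-2X/def2-TZVP//B3LYP-D3(BJ)/def2-SVP raises the barrier, counted from the separated molecules, by 5.0 kcal/mol. For the last method name and its first basis set, in electronic energy in the gas phase, the change from B3LYP-D3(BJ)/def2-SVP to ωB97X-D/6-311+G(d,p)//B3LYP-D3(BJ)/def2-SVP raises the barrier, counted from the separated molecules, by 5.6 kcal/mol. And with its second basis set, in electronic energy in the gas phase, the change from B3LYP-D3(BJ)/def2-SVP to ωB97X-D/def2-TZVP//B3LYP-D3(BJ)/def2-SVP raises the barrier, counted from the separated molecules, by 6.0 kcal/mol.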